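The question is which bonds change in the step `CO/[CH:5]=[CH:4]\[CH:6]=[CH2:1].N#C[C:7]#[CH:9]>>CO[C@@H:5]1[CH:4]=[CH:6][CH2:1][CH:9]=[C:7]1C#N`, what barrier it has at two levels of theory, and what that leaves to allow for on a next step of its class. In `[CH2:1]=[CH:6]/[CH:4]=[CH:5]\OC` the methoxy group sits on C5, one end of the carbon chain C5, C4, C6, C1. C5, C4 and C6 each bear one hydrogen, and C1 at the other end is a methylene end. The drawn double bonds are C4-C5 and C1-C6, with the single bond C6-C4 between them. In `[CH:9]#[C:7]C#N` the cyano group sits on C7, C9 bears one hydrogen, and C9-C7 is the triple bond. The step drawn here, read from left to right, is a Diels-Alder reaction with an alkyne as the dienophile.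

The two ends of the diene take the new bonds: C1-C9 forms and C5-C7 forms. The labels give the pairing. The carbon with the methoxy group, C5, bonds to the carbon with the cyano group, C7, and the methylene end C1 bonds to C9, the alkyne carbon with the hydrogen. No bond breaks as drawn; the other changes are changes of order. C6-C4 rises to a double bond. C1-C6 drops to a single bond, and C4-C5 drops to a single bond. C9-C7 drops from a triple bond to a double bond.

New in `CO[C@@H:5]1[CH:4]=[CH:6][CH2:1][CH:9]=[C:7]1C#N` is a six-membered carbon ring. C5 now bears the methoxy group and one hydrogen and is drawn as a stereocentre, C1 is a ring methylene, and C7 bears the cyano group, so the two groups stand on neighbouring ring atoms.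

The geometries come from B3LYP-D3(BJ)/def2-SVP; the barriers, electronic energies in the gas phase, count from the separated molecules. Between B3LYP-D3(BJ)/def2-SVP and ωB97M-V/def2-TZVP this step's barrier moves by +7.7 kcal/mol: from 11.8 kcal/mol to 19.5 kcal/mol. The class's own record, 78 steps computed alike: a median move of +5.5 kcal/mol, eight of ten from +3.9 kcal/mol to +7.8 kcal/mol: this step lies inside that span. The barrier at B3LYP-D3(BJ)/def2-SVP with the class's median added came within 2.3 kcal/mol of the barrier at ωB97M-V/def2-TZVP in eight of ten or more of these steps: allow for as much on a next step of the class. On this step itself 11.8 kcal/mol with the median added gives 17.3 kcal/mol, 2.2 kcal/mol from the 19.5 kcal/mol at ωB97M-V/def2-TZVP: within that allowance; with nothing added the two barriers lie 7.7 kcal/mol apart; this step is itself among the 78 steps counted.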